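Let us begin at the reactant end of the path, where every bond is still as drawn in `COC(=O)C[C:7](C)([CH3:5])[N+:4](C)(C)[O-:3]`. Take it atom by atom with me. N4 carries two methyl groups and a formal positive charge. O3 is bonded to N4 alone and carries a formal negative charge. N4 is also bonded to C7. C7 has no hydrogen: its four neighbours are N4, C5, a second methyl group and a methylene carbon that leads on to the ester group. C5 is a methyl carbon, and H5 is one of its three hydrogens.

Now you can write the whole step as drawn: `COC(=O)C[C:7](C)([CH3:5])[N+:4](C)(C)[O-:3]>>COC(=O)C[C:7](C)=[CH2:5].C[N:4](C)[OH:3]`. As drawn, from left to right, this step is a Cope elimination. Compare the two sides with me, bond by bond. H5-O3 forms. H5-C5 breaks. C7-N4 breaks. C5-C7 rises to a double bond. You are left with two neutral molecules: `[CH2:5]=[C:7](C)CC(=O)OC`, which keeps the ester group, and `C[N:4](C)[OH:3]`, in which O3 holds the former H5 and N4 keeps its two methyl groups. Note that C5 and O3 belong to the same molecule on the left, so H5 changes partners inside that one molecule.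

Some questions are open now, and you will take each at its place on the path. For all that comes, unless the sentence names something else, read every energy as electronic energy at B3LYP-D3(BJ)/def2-SVP in the gas phase and every barrier as measured from the minimum at the reactant end of the path. By bond order is meant the Wiberg bond order in the IAO basis, by charge the IAO charge. The path has a single stage.

Fix your eyes on H5 and on C7-N4: once 25% of the stretch of the path in which the bonds change lies behind, the electronic energy at B3LYP-D3(BJ)/def2-SVP in the gas phase has come to 11.4 kcal/mol above the minimum at the reactant end of the path; H5-O3 measures 1.84 Å (bond order 0.08), H5-C5 measures 1.11 Å (0.86), C7-N4 measures 1.80 Å (0.68).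

Where does the transition state lie? The transition state comes at 63% of the stretch of the path in which the bonds change. How high does it stand? The calculation gives a barrier that comes to 16.6 kcal/mol in electronic energy above the minimum at the reactant end of the path at B3LYP-D3(BJ)/def2-SVP in the gas phase. Beside that stands a barrier that comes to 26.9 kcal/mol in electronic energy above the minimum at the reactant end of the path at ωB97M-V/def2-TZVP//B3LYP-D3(BJ)/def2-SVP in the gas phase.

How far have H5-O3, H5-C5 and C7-N4 come at the transition state? Early or late is judged here by the bond orders: on average the three forming and breaking bonds have come 49% of their way at the transition state (early under 40%, late over 60%), which makes it central; the place on the way, in per cent of the stretch, is a second measure.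

Now the order of events. Do H5-C5 and H5-O3 change together or one after the other? Along the path H5-C5 and H5-O3 change together. Where does each of the two pass the midpoint of its change? H5-C5 reaches half of its change at 64% of the stretch of the path in which the bonds change, and H5-O3 reaches half of its change at 64% of that stretch. And C7-N4? C7-N4 reaches half of its change at 58% of that stretch.

Go on along the path and look at H5-O3, H5-C5 and C7-N4 again: once 97% of the stretch of the path in which the bonds change lies behind, the electronic energy at B3LYP-D3(BJ)/def2-SVP in the gas phase has come to 1.8 kcal/mol above the minimum at the reactant end of the path; H5-O3 measures 0.99 Å (bond order 0.79), H5-C5 measures 1.93 Å (0.07), C7-N4 measures 2.57 Å (0.06). The point at 97% of that stretch is not the path's end: its energy stands 5.5 kcal/mol above the minimum at the product end of the path. For the step as a whole, the calculation reports a reaction energy of -3.7 kcal/mol in electronic energy between the minima at the two ends of the path at B3LYP-D3(BJ)/def2-SVP in the gas phase.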